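On the left of `CC[C:10]1=[C:5](C)[C@:4]2(C)[N:1]=[N:2][C@H:6]1[N:11]=[N:9]2>>CC[c:10]1[cH:6][n:2][n:1][c:4](C)[c:5]1C.[N:11]#[N:9]`, C4 carries a methyl group and C6 a hydrogen. Next to C4 stands C5 with a second methyl group; next to C6 stands C10 with an ethyl group.

As drawn, from left to right, this step is a retro-Diels-Alder loss of dinitrogen from the bicyclic adduct of an azine and an alkyne.

What is the molecule on the left? It is a cage with two bridgehead carbons, C4 and C6, joined by three bridges of two atoms each: C5 and C10 with their carbon-carbon double bond, N1 and N2 with a nitrogen-nitrogen double bond, and N9 and N11 with a second nitrogen-nitrogen double bond.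

What stands on the right? There are two molecules. One is dinitrogen, made of N9 and N11. The other is a six-membered ring of C4, C5, C10, C6, N2 and N1, in which the two nitrogens are neighbours.

Which bonds are gone, and which are new? C4-N9 breaks, and N11-C6 breaks. No pair of atoms gains a bond that it lacked on the left. The N9-N11 double bond becomes a triple bond. C4-N1, C4-C5, C6-N2 and C6-C10, drawn single on the left, gain double-bond character in the ring on the right. N2-N1 and C5-C10, drawn double on the left, become bonds of that ring.

A reaction energy is the difference between the separate, relaxed molecules of the two sides; the comparison is of electronic energies in the gas phase; the two levels differ in how the energy is computed, not in the structures: the geometries are those of B3LYP-D3(BJ)/def2-SVP. For this step the calculation gives a reaction energy of -58.5 kcal/mol at B3LYP-D3(BJ)/def2-SVP and of -62.8 kcal/mol at B3LYP-D3(BJ)/def2-TZVP, a shift of -4.3 kcal/mol. Over 54 counted steps of this class, the median shift is -4.2 kcal/mol and eight of ten fall between -4.8 kcal/mol and -4.0 kcal/mol; this step is among those counted and lies inside that span. For a further step in this class, take 4.2 kcal/mol off its reaction energy at B3LYP-D3(BJ)/def2-SVP to estimate the one at B3LYP-D3(BJ)/def2-TZVP; 0.6 kcal/mol is the margin, that span's farthest reach from its median; the margin tells how well the one level can stand in for the other in this class, not how accurate either is. This step by the rule: -58.5 kcal/mol less 4.2 kcal/mol comes to -62.7 kcal/mol, against -62.8 kcal/mol at B3LYP-D3(BJ)/def2-TZVP, a gap of 0.1 kcal/mol, inside the margin; without the median shift the two values lie 4.3 kcal/mol apart.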